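In `CC1([C:6](=[CH2:2])[c:8]2c(n(CCCn3ccnc3)cnc2O1)=O)C.C[N:3](C)[CH2:7]>>C(CCn1cncc1)n1cnc2OC([C:6]([c:8]2c1=O)[CH2:2][CH2:7][N:3](C)C)(C)C` the methylene carbon C2 is doubly bonded to the ring carbon C6. C6 is joined to C8 of the six-membered ring that carries the carbonyl group, and to a ring carbon bearing two methyl groups and an oxygen. In the partner, C7 is the radical carbon, and its neighbour N3 carries two methyl groups.

In kind, the step is an addition of a carbon radical at the unsubstituted end of a vinyl arene. The new bond is C2-C7, C2-C6 becomes a single bond, and the product carries its unpaired electron on C6.

What barrier should this pair meet? The forecaster reasoned that the nitrogen lone pair would make this radical a strong electron donor. It reasoned that the alkene would be a fairly good acceptor through conjugation with the electron-poor ring. This polar match should give an early, low transition state. The forecaster reasoned that a count in electronic energy would include no entropy penalty. It expected dispersion attraction in the gas phase to lower the barrier further.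

What should the step release? The forecaster assumed that turning a carbon-carbon pi bond into a sigma bond would release a good deal of energy. It expected the lost stabilization of the alpha-amino radical to be repaid by a tertiary radical at C6 delocalized into the ring. It judged that these effects would roughly cancel, with a slight net gain for the product radical. It therefore expected a clearly exothermic step.

What is the barrier? The measure is gas-phase electronic energy, from the separate molecules, unless said otherwise. OrbMol v2 (a neural network potential) yielded both geometries and energies. The calculation shows a barrier of 2.1 kcal/mol in electronic energy above the separated molecules. The blind forecast of 4.0 kcal/mol for the barrier in electronic energy above the separated molecules lies 1.9 kcal/mol over the calculated value. The path was traced from one starting conformer.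

Which kind of energy is meant makes the next question. In the treatment of low modes after Grimme, each vibration's entropy lies between that of a harmonic oscillator and that of a free rotor, the softer vibrations closer to the rotor, while zero-point energy and enthalpy stay harmonic. The barrier measured from the separate molecules grows by 14.0 kcal/mol when free energy (298 K, 1 atm, low modes after Grimme) takes the place of electronic energy. The step then shows a barrier of 16.1 kcal/mol in free energy above the separated molecules.

Where does the count begin? The two partners offer a second zero. There this step has a barrier of 7.7 kcal/mol in electronic energy above the complex of the two partners. The electronic barrier is 5.6 kcal/mol higher from the complex of both partners than from the isolated molecules. Beside it stands a barrier of 9.8 kcal/mol in free energy above the complex of both partners.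

What remains is where the step leads. This step has a reaction energy of -22.5 kcal/mol in electronic energy from one end of the path to the other (counted from the reactants' complex, not from the separate molecules). It also has a reaction energy of -28.0 kcal/mol in electronic energy between the separated, relaxed molecules of both sides. The blind forecast of -28.0 kcal/mol for the reaction energy in electronic energy between the isolated, relaxed molecules of the two sides is exactly the calculated value. The potential was built to copy ωB97M-V with def2-TZVPD. To match DFT on similar steps, the energy of the separated reactants was raised by four tenths of a kcal/mol.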